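I start with what is drawn. The reactant is `CNC(=O)[CH2:3]/[CH:1]=[CH:2]\[CH:9]=[CH2:5]`. C3 carries the migrating hydrogen H3. On one side of C3 sits the carbonyl carbon of the N-methyl amide group. On the other side sits C1, the start of a diene. The chain runs C3, C1, C2, C9, C5. C5 is a terminal methylene end. C1 and C2 share a double bond, C9 and C5 share another.

Now the product, `CNC(=O)/[CH:3]=[CH:1]\[CH:2]=[CH:9]/[CH3:5]`. The former H3 is on C5, which has become a methyl group. I read the changes bond by bond. H3-C3 breaks. H3-C5 forms. C3-C1 rises to a double bond. C1-C2 drops to a single bond. C2-C9 rises to a double bond. C9-C5 drops to a single bond. The new diene begins at C3, next to the amide carbonyl. I commit to that: a hydrogen passes from one end of a five-carbon chain to the other, and the double bonds move over by one position.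

The saddle point has the amide carbonyl group turned s-trans to the forming C3-C1 double bond. Its geometry, and those of the minima on both sides, come from B3LYP-D3(BJ)/def2-SVP in the gas phase. Every other level is a single point on those geometries.

What is open? How high is the barrier? By how much does the number differ when I change the level?

I fix the convention once: energies are given in electronic energy at B3LYP-D3(BJ)/def2-SVP in the gas phase, unless something else is named, and a barrier is counted from the reactant at its lowest located minimum.

Shifts come before absolute values. I take the levels by name, beginning with the neighbour of the geometry's own level. Going from B3LYP-D3(BJ)/def2-SVP to B3LYP/def2-SVP//B3LYP-D3(BJ)/def2-SVP, in electronic energy in the gas phase, raises the barrier, counted from the reactant at its lowest located minimum, by 2.3 kcal/mol. Next the other basis set. Going from B3LYP-D3(BJ)/def2-SVP to B3LYP/6-31G(d)//B3LYP-D3(BJ)/def2-SVP, in electronic energy in the gas phase, raises the barrier, counted from the reactant at its lowest located minimum, by 3.4 kcal/mol (this shift includes the effect of dropping the dispersion correction). Now a different name altogether. Going from B3LYP-D3(BJ)/def2-SVP to M06-2X/def2-TZVP//B3LYP-D3(BJ)/def2-SVP, in electronic energy in the gas phase, raises the barrier, counted from the reactant at its lowest located minimum, by 3.9 kcal/mol. One level remains. Going from B3LYP-D3(BJ)/def2-SVP to ωB97X-D/6-311+G(d,p)//B3LYP-D3(BJ)/def2-SVP, in electronic energy in the gas phase, raises the barrier, counted from the reactant at its lowest located minimum, by 3.6 kcal/mol.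

Now the barriers themselves, in that order. The reference value is a barrier of 34.0 kcal/mol in electronic energy above the reactant at its lowest located minimum at B3LYP-D3(BJ)/def2-SVP in the gas phase. The second single point yields a barrier of 36.3 kcal/mol in electronic energy above the reactant at its lowest located minimum at B3LYP/def2-SVP//B3LYP-D3(BJ)/def2-SVP in the gas phase. Next I write down a barrier of 37.4 kcal/mol in electronic energy above the reactant at its lowest located minimum at B3LYP/6-31G(d)//B3LYP-D3(BJ)/def2-SVP in the gas phase. Then comes a barrier of 37.9 kcal/mol in electronic energy above the reactant at its lowest located minimum at M06-2X/def2-TZVP//B3LYP-D3(BJ)/def2-SVP in the gas phase. The list closes with a barrier of 37.7 kcal/mol in electronic energy above the reactant at its lowest located minimum at ωB97X-D/6-311+G(d,p)//B3LYP-D3(BJ)/def2-SVP in the gas phase.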